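Student: How high is the barrier when these two molecules close a ring, and what does the transition state look like?

Let us begin with what a forecaster could see and what stayed hidden from it. It saw the drawn structures, `C[C:5]#[N+:9][O-:2]` and `[CH2:1]=[C:8](C)F`, the ring product `C[C:5]1=[N:9][O:2][CH2:1][C@@:8]1(C)F`, and the bonds that change. It saw no number of the calculation. To fix the names, partner A is `C[C:5]#[N+:9][O-:2]`, which bears O2, C5 and N9, and partner B is `[CH2:1]=[C:8](C)F`, which bears C1 and C8. As drawn, C5-C8 forms and O2-C1 forms, and a ring of five atoms is the result. In the product C8 carries the fluorine and a methyl group, and C1 is a methylene group next to the ring oxygen.

From the structures alone, the forecaster reasoned that a linear three-atom partner would need only a slight bend. It thought that the alkene would likewise need little deformation, so the climb was expected to be easy. The methyl group on C5 was expected to add a small amount to that climb. The forecaster argued that C8 would be the harder carbon to reach, because it bears both the fluorine and a methyl group. It also reasoned that the fluorine would polarise the double bond and make C1 the readier end toward O2, which is probably mistaken, since that polarisation makes C8 the electron-poor end that the nucleophilic oxygen would favour. The forecaster therefore guessed that O2-C1 would be the shorter of the two contacts and that C5-C8 would be the longer one. It expected a strong release of energy, and it concluded that the transition state should be early.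

Now to the calculated structure. The reacting atoms form a ring of five atoms at the saddle point, and the vibrational analysis there has a single imaginary frequency of 484i cm-1. On the course of the reaction, the path has a single stage. The carbon-carbon contact comes up next: the optimised geometry has C5-C8 measuring 2.16 Å at the transition state. On that distance, the forecast of 2.30 Å for C5-C8 came out 0.14 Å too long, which counts as a hit. For the contact between oxygen and the methylene carbon, the same geometry shows O2-C1 measuring 2.27 Å. The forecast of 2.15 Å for O2-C1 came out 0.12 Å too short, which counts as a hit. Even so, the guess that O2-C1 would be the shorter of the two contacts did not hold. For scale, the closed ring has C5-C8 measuring 1.52 Å at the product end of the path and O2-C1 measuring 1.44 Å.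

How far have the bonds come at that point? A convention is needed here: by bond order is meant the Wiberg bond order in the IAO basis, by charge the IAO charge, at B3LYP-D3(BJ)/def2-SVP. The analysis assigns a C5-C8 bond order of 0.31 at the transition state and an O2-C1 bond order of 0.26. Counted as progress, on average the two forming bonds stand at 30% of their change in bond order. Regarding the position of the saddle point along the path, the blind forecast that the transition state would be early holds: the transition state is early.

That leaves the energies, and they too need their convention: barriers are counted from the separated molecules; unless something else is named they are given in electronic energy, in the gas phase, at ωB97M-V/def2-TZVP//B3LYP-D3(BJ)/def2-SVP. Your question about the height can be taken apart into what each molecule pays to reach its shape at the saddle point and what the two get back from each other. In that bookkeeping, the 21.7 kcal/mol of electronic energy to distort partner A, the 8.3 kcal/mol of electronic energy to distort partner B and the electronic interaction energy of -14.8 kcal/mol between them add up to the barrier of 15.2 kcal/mol in electronic energy above the separated molecules at B3LYP-D3(BJ)/def2-SVP in the gas phase. Between the two costs, the electronic distortion energy of partner A at B3LYP-D3(BJ)/def2-SVP in the gas phase, 21.7 kcal/mol, is larger than that of partner B, 8.3 kcal/mol. For the whole reaction the calculation gives a -46.0 kcal/mol reaction energy in electronic energy between the separate, relaxed molecules of the two sides at ωB97M-V/def2-TZVP//B3LYP-D3(BJ)/def2-SVP in the gas phase. The height you asked about comes out as a 19.7 kcal/mol barrier in electronic energy above the separated molecules at ωB97M-V/def2-TZVP//B3LYP-D3(BJ)/def2-SVP in the gas phase. Against this number, the blind forecast of 14.0 kcal/mol for the barrier in electronic energy above the separated molecules at ωB97M-V/def2-TZVP//B3LYP-D3(BJ)/def2-SVP in the gas phase came out 5.7 kcal/mol too low.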